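`CCOc1ccc(-[c:1]2[n:2][n:9][n:7](C)[n:3]2)cc1`

A para-ethoxyphenyl group sits on the ring carbon C1 of `CCOc1ccc(-[c:1]2[n:2][n:9][n:7](C)[n:3]2)cc1`, and a methyl group sits on the ring nitrogen N7. The reaction as drawn, with its labels, is `CCOc1ccc(-[c:1]2[n:2][n:9][n:7](C)[n:3]2)cc1>>CCOc1ccc([C:1]#[N+:3][N-:7]C)cc1.[N:2]#[N:9]`. The step drawn here, read from left to right, is a loss of dinitrogen from a 2,5-disubstituted tetrazole to a nitrile imine.

The reactant is a single molecule whose five-membered ring holds one carbon and four nitrogens, in the sequence C1, N2, N9, N7, N3 and back to C1. N2, N9 and N3 bear no substituent. C1 has N2 and N3 as its ring neighbours, and N7 has N9 and N3. The ethoxy group stands para to the bond that joins the benzene ring to C1; no atom of the benzene ring or of the ethoxy group carries a label, and no bond among them changes. The reactant as drawn carries no formal charge on any atom.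

Two bonds of the ring break: C1-N2 and N7-N9. Both bonds whose order changes, C1-N3 and N9-N2, join atoms that are already neighbours in the ring, and no bond forms between atoms that are apart in the reactant. The pair N2 and N9 leaves as `[N:2]#[N:9]`, with N9-N2 drawn as a triple bond. The other fragment, `CCOc1ccc([C:1]#[N+:3][N-:7]C)cc1`, is an open chain: C1 bears the aryl group and is joined to N3 by the triple bond C1-N3, N3 bears a formal positive charge, and N7 bears the methyl group and a formal negative charge.

Barriers from the reactant at its lowest located minimum, in electronic energy, in the gas phase, on geometries optimised at B3LYP-D3(BJ)/def2-SVP. Between B3LYP-D3(BJ)/def2-SVP and B3LYP-D3(BJ)/def2-TZVP this step's barrier moves by -3.7 kcal/mol: from 43.9 kcal/mol to 40.2 kcal/mol. Its class, 171 steps computed alike, has a median of -3.5 kcal/mol for that change, with eight of ten from -3.8 kcal/mol to -3.1 kcal/mol: this step lies inside that span. For a next step of this class computed alike: add the class's median to the barrier at B3LYP-D3(BJ)/def2-SVP and allow for 0.4 kcal/mol: in eight of ten or more of these steps the sum lay that near the barrier at B3LYP-D3(BJ)/def2-TZVP. On this step itself 43.9 kcal/mol with the median added gives 40.4 kcal/mol, 0.2 kcal/mol from the 40.2 kcal/mol at B3LYP-D3(BJ)/def2-TZVP: within that allowance; taken as it is, the barrier at B3LYP-D3(BJ)/def2-SVP misses that at B3LYP-D3(BJ)/def2-TZVP by 3.7 kcal/mol; this step is one of the 171 steps counted.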